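How far does the barrier of this step differ from one level of theory to the next?

Let us start with the bonds that have to be made and broken in `C[C:4](=[CH2:3])[C:8](F)=[CH2:9].CC(=O)OC[CH:5]=[O:2]>>CC(=O)OC[C@@H:5]1[CH2:3][C:4](C)=[C:8](F)[CH2:9][O:2]1`. C3-C5 and C9-O2 are the two new bonds. On the other side of the account, C5-O2 drops to a single bond, C3-C4 drops to a single bond and C8-C9 drops to a single bond, while C4-C8 rises to a double bond. Now follow the atoms round: C5 is tied to C3, C3 to C4, C4 to C8, C8 to C9, C9 to O2, and O2 back to C5, so the product holds a ring of six atoms as drawn. The methyl group stays on C4, the fluorine on C8 and the acetoxymethyl group on C5.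

The step drawn here, read from left to right, is a hetero-Diels-Alder reaction of a diene with a heterodienophile.

The calculation locates a saddle point for this step, where the reacting atoms form a ring of six atoms and the shape is exo. The saddle point and the minima on both sides were optimised at B3LYP-D3(BJ)/def2-SVP, and every other level named below is a single point on those geometries. That leaves two open questions. What does going from the geometry's own level to each other level do to the barrier? And how high does the barrier stand at each of them?

As a convention for all that comes, the level is B3LYP-D3(BJ)/def2-SVP in the gas phase, the energies are given in electronic energy and a barrier is counted from the separated molecules, unless something else is named.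

Take the shifts one at a time. To begin with, set against B3LYP-D3(BJ)/def2-SVP, B3LYP/6-31G(d)//B3LYP-D3(BJ)/def2-SVP raises the barrier, counted from the separated molecules, by 6.2 kcal/mol; both barriers are in electronic energy in the gas phase. Next comes a level that keeps the basis set of the geometry's own level: set against B3LYP-D3(BJ)/def2-SVP, B3LYP/def2-SVP//B3LYP-D3(BJ)/def2-SVP raises the barrier, counted from the separated molecules, by 7.3 kcal/mol; both barriers are in electronic energy in the gas phase. Then the basis set alone changes: set against B3LYP-D3(BJ)/def2-SVP, B3LYP-D3(BJ)/def2-TZVP//B3LYP-D3(BJ)/def2-SVP raises the barrier, counted from the separated molecules, by 3.5 kcal/mol; both barriers are in electronic energy in the gas phase. The last level changes both functional and basis set: set against B3LYP-D3(BJ)/def2-SVP, ωB97M-V/def2-TZVP//B3LYP-D3(BJ)/def2-SVP raises the barrier, counted from the separated molecules, by 6.4 kcal/mol; both barriers are in electronic energy in the gas phase.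

Now for the heights themselves, in the same order: the barrier in electronic energy above the separated molecules in the gas phase, always with the saddle point and the minima on both sides as optimised at B3LYP-D3(BJ)/def2-SVP, comes to 21.1 kcal/mol at B3LYP-D3(BJ)/def2-SVP, 27.3 kcal/mol at B3LYP/6-31G(d), 28.4 kcal/mol at B3LYP/def2-SVP, 24.6 kcal/mol at B3LYP-D3(BJ)/def2-TZVP and 27.5 kcal/mol at ωB97M-V/def2-TZVP.

What about the energy of the whole step, from the separate molecules to the ring? The geometry's own level comes with a -28.8 kcal/mol reaction energy at B3LYP-D3(BJ)/def2-SVP in the gas phase, in electronic energy, between the separate, relaxed molecules of the two sides. In the same order of levels, the calculation then has a -21.8 kcal/mol reaction energy at B3LYP/6-31G(d)//B3LYP-D3(BJ)/def2-SVP in the gas phase, in electronic energy, between the separate, relaxed molecules of the two sides. Beside it stands a -22.1 kcal/mol reaction energy at B3LYP/def2-SVP//B3LYP-D3(BJ)/def2-SVP in the gas phase, in electronic energy, between the separate, relaxed molecules of the two sides. The remaining two are a -20.9 kcal/mol reaction energy at B3LYP-D3(BJ)/def2-TZVP//B3LYP-D3(BJ)/def2-SVP in the gas phase, in electronic energy, between the separate, relaxed molecules of the two sides and a -27.2 kcal/mol reaction energy at ωB97M-V/def2-TZVP//B3LYP-D3(BJ)/def2-SVP in the gas phase, in electronic energy, between the separate, relaxed molecules of the two sides.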